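How high is the barrier to turning this amide? Here is the drawing: `N(C(Nc1ccc(cc1)-c1c[n:8][c:4]([C:3](=[O:2])[N:1]2[C@H:6]([C:9](O)=[O:5])CC[CH2:7]2)nc1)=O)c1ccccc1`. A pyrimidine holds the carbonyl carbon C3 at C4, and C3 joins N1 of a proline ring, while a phenyl ring on the far side of the pyrimidine leads out to a urea and a second phenyl ring. The moving part is C3-N1. The step is a turn about the bond from carbon to nitrogen of a tertiary amide. On N1 the ring offers C6, which bears the carboxylic acid through C9, and C7, a ring carbon with hydrogens alone. The source of both energies and geometries is the neural network potential OrbMol v2.

The forecaster began from the partial double bond at C3-N1, whose turn breaks the overlap between the nitrogen lone pair and the carbonyl, and took an ordinary pyrrolidine amide as the yardstick. The electron-poor pyrimidine on C4 was judged a weak rival for the carbonyl, leaving donation from nitrogen strong, though turning that ring out of line could ease crowding. At the start C7 was placed near O2, which put C6 and its acid on the pyrimidine side, where the acid hydroxyl could reach N8 and deepen the starting minimum with a good hydrogen bond. Climbing to the saddle was thought to weaken or break that contact, with the acid partly making up for it by turning toward O2 or toward N1, whose lone pair came free as that nitrogen pyramidalised. The net call was a barrier a little above the ordinary pyrrolidine amide, with the urea and biaryl tail playing no part. The bond itself was pictured stretching to nearly a single bond at the saddle.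

Gas-phase electronic energy is meant, counted from the starting minimum. The calculation finds a saddle point 19.1 kcal/mol above the start. The path was traced from a single initial conformer. The guess of 18.0 kcal/mol for the barrier came out 1.1 kcal/mol too low. End minus start is 0.6 kcal/mol, too little to call one the lower.

Now follow the ring carbons around O2. The side of O2 is held by C7 before the turn and by C6 after the turn. Just one of the two paths over the top was computed. At the saddle point C7 and C6 straddle the carbonyl plane and lean toward O2. At the transition state the dihedral angle O2-C3-N1-C7 comes to 57°; it is about 0° before the turn and about 175° after the turn. The torsion O2-C3-N1-C6 reads -67° in the transition structure, against about 175° before the turn and about 0° after the turn. C3-N1 comes to 1.43 Å in the transition state, against 1.36 Å before the turn and 1.35 Å after the turn. On the axis at the transition state the forecaster gave 1.44 Å, which is 0.01 Å too long. The sum of the three bond angles at N1 reads about 335° at the saddle point, against 360° before the turn and 360° after the turn. C3-C4 stays at 1.51 Å throughout.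

Look last at the pyrimidine and the acid. The group joined through C4-C3 turns as well. Before the turn the departure from flat about C4-C3 is about 40°, at the saddle point about 30°, after the turn about 50°. The group joined through C6-C9 turns as well. The torsion angle N1-C6-C9-O5 moves from about -20° through -122° in the transition state to about 150°. The potential imitates ωB97M-V/def2-TZVPD.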